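Which bonds have to be made and broken in `COC(=O)C[C:2](=[O:8])[CH2:5][SiH:3](C)C>>COC(=O)C[C:2]([O:8][SiH:3](C)C)=[CH2:5]`? As drawn, from left to right, this step is a 1,3-shift of a silyl group from carbon to oxygen.

Start with the molecule on the left, `COC(=O)C[C:2](=[O:8])[CH2:5][SiH:3](C)C`. It is a chain with a methyl ester at one end and a silicon atom at the other. Read it from the ester: the carbonyl carbon of the ester group is joined to a methylene carbon, and that methylene carbon is joined to C2. What is C2? A ketone carbon: it holds O8 by a double bond, and its third neighbour is C5. C5 is another methylene carbon, bearing two hydrogens, and it links C2 to Si3. And what does Si3 carry? Two methyl groups, one hydrogen and C5, which makes four bonds, with oxygen absent from that list. O8 has C2 as its one neighbour.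

Now take the changes one at a time. Si3-O8 forms, between two atoms that share no bond on the left. Si3-C5 breaks. So silicon makes one bond and loses one. Two further bonds change in order: C5-C2 rises to a double bond, and C2-O8 drops to a single bond. What stays untouched? The two methyl groups and the hydrogen remain on silicon, and the ester group and its methylene carbon are the same on both sides.

What is new in `[CH2:5]=[C:2](CC(=O)OC)[O:8][SiH:3](C)C`, then? It is a silyl enol ether: O8 now bridges C2 and Si3, and C5 has become a methylene end, double-bonded to C2.

B3LYP-D3(BJ)/def2-SVP, gas phase, for energies, geometries and harmonic frequencies alike; in this class one molecule passes through the saddle point, and both barriers count from the reactant at its lowest located minimum. Zero-point energy is what a molecule's vibrations keep at absolute zero; a barrier takes in its change from starting point to saddle point. The barrier goes from 34.6 kcal/mol in electronic energy to 33.5 kcal/mol with zero-point energy: by -1.1 kcal/mol. Over 135 counted reactions of the class: a median of -1.0 kcal/mol, -1.2 kcal/mol to -0.8 kcal/mol for four in five. Taking 1.0 kcal/mol off the electronic barrier of each of these reactions gave the one with zero-point energy to within 0.2 kcal/mol in at least four cases in five: the margin to keep. Here: 33.6 kcal/mol with the median correction, 33.5 kcal/mol by the calculation: 0.1 kcal/mol apart, inside the margin.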